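What has to be known before anyone quotes a barrier? To begin with, what stands on the reacting atoms, and that can be read from the drawing. The step as drawn is `N#C[C-:9]([N+:6](C1CC1)=[CH2:7])[C:1](C#N)=[O:8]>>N#C[C:9]1=[C:1](C#N)[O:8][CH2:7][N:6]1C1CC1`. C7 is a methylene end, doubly bonded to N6. N6 carries the positive formal charge and a cyclopropyl group. C9 carries the negative formal charge and a cyano group, and it is bonded to both N6 and C1. C1 carries another cyano group and is doubly bonded to O8.

As drawn, from left to right, this step is a ring closure of an acyl azomethine ylide to a 4-oxazoline.

What must change in the bonds? C7-O8 forms. C9-C1 rises to a double bond. N6-C7 drops to a single bond, and C1-O8 drops to a single bond. The product, `N#CC1=C(C#N)N(C2CC2)CO1`, holds a five-membered ring and carries neither formal charge.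

Three questions are open. How high is the saddle point between these two structures? When the geometries stay as they are and the level of theory changes, what becomes of that number? And where does the step end in energy?

A number means nothing until its terms are stated, and here they are these: what follows is electronic energy at ωB97M-V/def2-TZVP on geometries from B3LYP-D3(BJ)/def2-SVP in the gas phase, with each barrier counted from the reactant at its lowest located minimum, wherever nothing else is named. For this saddle point the calculation gives a barrier of 9.4 kcal/mol at ωB97M-V/def2-TZVP//B3LYP-D3(BJ)/def2-SVP in the gas phase, in electronic energy, above the reactant at its lowest located minimum.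

Is that the one value to call the barrier? The sceptic asks next what the other levels give for the same three structures. The barrier in electronic energy above the reactant at its lowest located minimum in the gas phase, always with the saddle point and the minima on both sides as optimised at B3LYP-D3(BJ)/def2-SVP, comes to 11.1 kcal/mol at B3LYP-D3(BJ)/def2-SVP, 10.3 kcal/mol at B3LYP-D3(BJ)/6-31G(d), 10.4 kcal/mol at ωB97X-D/def2-SVP, 10.3 kcal/mol at ωB97X-D/def2-TZVP and 9.4 kcal/mol at ωB97M-V/def2-TZVP.

How far does each stand from the level that produced the geometries? The comparisons have to be taken one at a time. From B3LYP-D3(BJ)/def2-SVP to B3LYP-D3(BJ)/6-31G(d)//B3LYP-D3(BJ)/def2-SVP the barrier, counted from the reactant at its lowest located minimum, moves by 0.8 kcal/mol: the two values count as about the same; both barriers are in electronic energy in the gas phase. The next comparison changes the functional. From B3LYP-D3(BJ)/def2-SVP to ωB97X-D/def2-SVP//B3LYP-D3(BJ)/def2-SVP the barrier, counted from the reactant at its lowest located minimum, moves by 0.7 kcal/mol: the two values count as about the same; both barriers are in electronic energy in the gas phase. The last comparison changes the functional and the basis set. From B3LYP-D3(BJ)/def2-SVP to ωB97X-D/def2-TZVP//B3LYP-D3(BJ)/def2-SVP the barrier, counted from the reactant at its lowest located minimum, moves by 0.8 kcal/mol: the two values count as about the same; both barriers are in electronic energy in the gas phase.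

That leaves the third question, the energy of the ring against the open structure. The step shows a -8.9 kcal/mol reaction energy at ωB97M-V/def2-TZVP//B3LYP-D3(BJ)/def2-SVP in the gas phase, in electronic energy, between the minima at the two ends of the path. It also shows a -4.9 kcal/mol reaction energy at B3LYP-D3(BJ)/def2-SVP in the gas phase, in electronic energy, between the minima at the two ends of the path.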